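Nothing is taken on trust here; each claim waits for its number.

At the reactant end of the path stands `C[C:3]1(C)[C:1](=O)[CH2:5][C@@H:6]1N`, with every ring bond still as drawn. The ring has four members: C3, C1, C5 and C6. C3 carries two methyl groups, C1 is the carbonyl carbon, C5 is a methylene, and C6 bears the amino group. The products are `C[C:3](C)=[CH:6]N` and `O=[C:1]=[CH2:5]`, so the ring has to come apart into two pieces. Reading the structures against each other, C3-C1 breaks and C6-C5 breaks. C3-C6 rises to a double bond in the fragment that keeps the amino group. C5-C1 rises to a double bond in the fragment that keeps the oxygen. The reacting atoms at the transition state form a ring of four atoms, the same four carbons.

What has to be known? Do the two breaking bonds go at once, or one and then the other? Where on the way does the top of the energy profile lie? How high is it? And where do the atoms stand when the changes are done?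

Two conventions are needed to read any answer. For the bonds, by bond order is meant the Wiberg bond order in the IAO basis, by charge the IAO charge. For the energies, what follows is electronic energy at B3LYP-D3(BJ)/def2-SVP in the gas phase wherever nothing else is named, with each barrier counted from the minimum at the reactant end of the path.

The question of sequence comes up at once, and a drawing cannot settle it. According to the calculation, along the path C6-C5 changes before C3-C1. A sceptic then asks where each of the two reaches its midpoint. In the computed path, C6-C5 is half changed at 31% of the stretch of the path in which the bonds change, and C3-C1 is half changed at 68% of that stretch.

Next, the top. What matters there is the pair of ring bonds that must go, their lengths and what is left of their bond orders. Near the middle of the stretch, 51% into the stretch of the path in which the bonds change, the electronic energy at B3LYP-D3(BJ)/def2-SVP in the gas phase stands at 31.5 kcal/mol above the minimum at the reactant end of the path; C3-C1 is 1.66 Å long (bond order 0.74), C6-C5 is 2.61 Å long (0.23). As for the location of the saddle point itself, the transition state lies at 53% of the stretch of the path in which the bonds change.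

How high is the climb, then? The optimised path yields a barrier of 31.5 kcal/mol in electronic energy above the minimum at the reactant end of the path at B3LYP-D3(BJ)/def2-SVP in the gas phase. One figure from one method is a thin basis, so a second is set beside it. Single-point energies on the same geometries yield a barrier of 38.7 kcal/mol in electronic energy above the minimum at the reactant end of the path at ωB97M-V/def2-TZVP//B3LYP-D3(BJ)/def2-SVP in the gas phase.

Beyond the top, the thing to watch is the separation of the two fragments: the distance between C3 and C1, the distance between C6 and C5, and the energy that goes with them. Is there a second hump or a resting place on the way? On this the computed profile is plain: the path runs in one stage.

What remains is the far end, where the four-membered ring no longer exists as such and the two products lie beside each other. There, 100% into the stretch of the path in which the bonds change, the electronic energy at B3LYP-D3(BJ)/def2-SVP in the gas phase stands at 20.1 kcal/mol above the minimum at the reactant end of the path; C3-C1 is 2.49 Å long (bond order 0.10), C6-C5 is 3.01 Å long (0.01).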